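The forecaster could see the two drawn structures, the list of bonds that change, the method and the medium. It could see no energy, no length and no bond order from the calculation.

What do the structures say? The reactant `CC1(O)N[C:1](C)(C)[CH:4]1[OH:7]` is a ring of four atoms: a nitrogen, the carbon C1 with its two methyl groups, the carbon C4 with its hydroxyl group, and a further carbon that carries a methyl group and a second hydroxyl group. In the product `CC(O)(N[CH:1](C)C)[CH:4]=[O:7]` the ring is open. C1-C4 breaks, O7-H7 breaks and C1-H7 forms, while C4-O7 rises to a double bond. C1 ends up as the central carbon of an isopropyl group on nitrogen, and C4 as the carbon of an aldehyde. The reacting atoms C1, C4, O7 and H7 form a ring of four atoms at the transition state.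

How high would the barrier be? The forecaster reasoned that a hydrogen shift through four centres should be costly, since the hydrogen would have to bridge an oxygen and a carbon with poor orbital alignment. It reasoned that the opening of the small ring should give some energy back as the carbon-carbon bond lengthens. The forecaster thought that the nitrogen lone pair and the two methyl groups could stabilise whatever charge or radical character builds up on the receiving carbon. The forming carbonyl group was expected to be helped by the neighbouring carbon. The barrier was still expected to lie above that of a six-centre retro-ene step.

What would the saddle point look like? The forecaster pictured a carbon-carbon bond that would be substantially broken. It expected the hydrogen to sit roughly midway between oxygen and carbon, with a new bond to carbon that should be longer than a normal one. The forecaster reasoned that the reaction energy should be small given the ring opening, so the transition state should be central.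

Now the geometry. In the optimised reactant the ring bond is found as C1-C4 at 1.57 Å at the reactant end of the path, and the saddle point has C1-C4 at 1.94 Å at the transition state. For this bond, the forecast of 2.15 Å for C1-C4 came out 0.21 Å too long.

The hydrogen comes next. The hydroxyl bond starts as O7-H7 at 0.96 Å at the reactant end of the path. At the saddle point the calculation places O7-H7 at 1.32 Å at the transition state and C1-H7 at 1.51 Å. The forecast of 1.45 Å for C1-H7 came out 0.06 Å too short, which counts as a hit.

Which motion carries the system over the top? The saddle point has a single imaginary frequency of 1960i cm-1. Within that mode, of the stretching of the three forming and breaking bonds in the imaginary mode, C1-H7 makes up 55%, and of the stretching of the three forming and breaking bonds in the imaginary mode, C1-C4 makes up 1%.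

How far have the bonds come? One convention is needed: by bond order is meant the Wiberg bond order in the IAO basis, by charge the IAO charge. On that scale O7-H7 has made 71% of its change in bond order at the transition state, and C1-C4 has made 50% of its change in bond order. For the new bond, C1-H7 has made 20% of its change in bond order. Over all of them, the three forming and breaking bonds have made 47% of their change in bond order on average. On the place of the saddle point along the path, the blind forecast that the transition state would be central holds: the transition state is central.

The energy remains. A word on how energies are quoted: unless something else is named, an energy here is an electronic energy at B3LYP-D3(BJ)/def2-SVP in the gas phase, and a barrier is counted from the minimum at the reactant end of the path. The two ends of the path are separated by a -6.7 kcal/mol reaction energy in electronic energy between the minima at the two ends of the path at B3LYP-D3(BJ)/def2-SVP in the gas phase. Single points on the same geometries yield a 79.5 kcal/mol barrier in electronic energy above the minimum at the reactant end of the path at M06-2X/def2-TZVP//B3LYP-D3(BJ)/def2-SVP in the gas phase and a 79.6 kcal/mol barrier in electronic energy above the minimum at the reactant end of the path at ωB97M-V/def2-TZVP//B3LYP-D3(BJ)/def2-SVP in the gas phase. The optimisation itself yields a 77.5 kcal/mol barrier in electronic energy above the minimum at the reactant end of the path at B3LYP-D3(BJ)/def2-SVP in the gas phase. As to the height of the climb, the blind forecast of 52.0 kcal/mol for the barrier in electronic energy above the minimum at the reactant end of the path at B3LYP-D3(BJ)/def2-SVP in the gas phase came out 25.5 kcal/mol too low.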